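`C[C:8]1=[C:7](c2ccccn2)[CH2:6]O[CH2:5]1>>C[c:8]1[c:7](-c2ccccn2)[cH:6]o[cH:5]1.[H][H]`

`CC(C)(C)[C:7]1=[C:8](C)[CH2:5]O[CH2:6]1>>CC(C)(C)[c:7]1[c:8](C)[cH:5]o[cH:6]1.[H][H]`

The two reactions shown share their class: either one, taken from left to right as drawn, is a loss of dihydrogen from a five-membered ring (a 1,4-elimination across the ring).

One group is swapped between the two structures: the substituent on C7 is a pyridine ring, joined through the carbon next to its nitrogen, in the 2-pyridyl member, and a tert-butyl group, joined through its quaternary carbon, in the tert-butyl member. The atom labels mean the same in both members. On the left-hand side of each reaction stands one molecule, a dihydrofuran ring with its C7-C8 double bond opposite the oxygen; C5 and C6 are the two ring carbons bonded to oxygen, and each carries two hydrogens. On the right-hand side stand two molecules: a furan with the same substituents, and dihydrogen. The new bond is H6-H5, which the left-hand side lacks. Two bonds break, C6-H6 and C5-H5, leaving one hydrogen on each of those carbons. In the ring as drawn on the right, C6-C7 rises to a double bond, C8-C5 rises to a double bond, and C7-C8 drops to a single bond. The changed group stands on C7 on both sides, an atom whose ring bonds change. Its neighbour C6 bears H6 on the left-hand side, and C8 lies between C7 and C5, which bears H5.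

Both reaction energies are defined alike: the difference between the separate, relaxed molecules of the two sides, with the left-hand side subtracted; the four numbers rest on the structures optimised at B3LYP-D3(BJ)/def2-SVP; only the level changes; the reaction energies stay electronic and in the gas phase; lower means more negative or less positive, and a lower member is named only where the two differ by more than 1.0 kcal/mol.

At B3LYP-D3(BJ)/def2-SVP the reaction energy of the 2-pyridyl member is 14.8 kcal/mol and that of the tert-butyl member 12.3 kcal/mol: a difference of 2.5 kcal/mol, and the tert-butyl member lies lower.

For the reaction energy at B3LYP-D3(BJ)/def2-TZVP the calculation returns 14.3 kcal/mol for the 2-pyridyl member and 11.7 kcal/mol for the tert-butyl member, so that the tert-butyl member lies 2.6 kcal/mol lower.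

The difference, the tert-butyl member's reaction energy less the 2-pyridyl member's, is itself a reaction energy: that of a formal exchange, the tert-butyl member's reaction run forwards and the 2-pyridyl member's run backwards.

The step from B3LYP-D3(BJ)/def2-SVP to B3LYP-D3(BJ)/def2-TZVP changes the reaction energy of the 2-pyridyl member by -0.5 kcal/mol and that of the tert-butyl member by -0.6 kcal/mol: the difference goes from -2.5 kcal/mol to -2.6 kcal/mol, a change of 0.1 kcal/mol.

From 178 reactions of this class 213 pairs were formed and counted: the median shift of a reaction energy is 1.0 kcal/mol in size, the median change of a difference 0.1 kcal/mol; eight in ten differences change by 0.2 kcal/mol or less; a lower member is named at B3LYP-D3(BJ)/def2-SVP in 88 pairs; at B3LYP-D3(BJ)/def2-TZVP that member stays lower in 85, gives way in none, and the call is too close in 3; that count includes this pair.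

On a further pair from this class, take the difference as it stands at B3LYP-D3(BJ)/def2-SVP and use that value at B3LYP-D3(BJ)/def2-TZVP: eight pairs out of ten stay within 0.2 kcal/mol; the ranking is kept in 85 of 88 ranked pairs; the 0.1 kcal/mol of a difference compares with 1.0 kcal/mol for a reaction energy on its own: at least double; whether either level is right in itself, these counts do not say.

Held against that rule, this pair's difference changes by 0.1 kcal/mol, within the rule's 0.2 kcal/mol; the ranking is the same both times: the tert-butyl member lies lower at B3LYP-D3(BJ)/def2-SVP and at B3LYP-D3(BJ)/def2-TZVP.

How often such an estimate holds was counted on some computed cases of the class; for further cases it may hold less often.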